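The cyclopropyl member: `O=c1o[cH:7][c:6](C(F)(F)F)[cH:3][cH:1]1.C1CC1[C:4]#[CH:8]>>O=C1O[C@@H:7]2[C:6](C(F)(F)F)=[CH:3][C@H:1]1[C:4](C1CC1)=[CH:8]2`. The hydrogen member: `O=c1o[cH:7][c:6](C(F)(F)F)[cH:3][cH:1]1.[CH:4]#[CH:8]>>O=C1O[C@@H:7]2[C:6](C(F)(F)F)=[CH:3][C@H:1]1[CH:4]=[CH:8]2`. The pair shown is made of two reactions of a single class: from left to right as drawn, a Diels-Alder reaction of a 2-pyrone with an alkyne each time.

The one change between the two structures is the group on C4: a cyclopropyl ring in the cyclopropyl member, a hydrogen atom in the hydrogen member. On the left-hand side of each reaction stand two molecules. One is the same in both members: a pyrone ring with a trifluoromethyl group on C6, its ring oxygen bonded to C7 and to the carbonyl carbon, and that carbonyl carbon bonded to C1. The other is the alkyne, with C4 and C8 as its two ends. On the right-hand side stands one molecule, a bridged bicycle, in which the carbonyl carbon and the ring oxygen span from C1 to C7. Two bonds form, C1-C4 and C7-C8, and no bond breaks. C3-C6 rises to a double bond, and C1-C3 and C6-C7 each drop to a single bond. C4-C8 is a triple bond on the left-hand side and a double bond on the right-hand side. The changed group sits directly on an atom whose bonds change, on both sides: on the left-hand side on C4 as an alkyne end, on the right-hand side on C4 as a ring atom bonded to C1 and C8.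

Both reaction energies are defined alike: the difference between the separate, relaxed molecules of the two sides, with the left-hand side subtracted; reactants and products keep the structures optimised at B3LYP-D3(BJ)/def2-SVP, at whichever level their energy is computed; what is compared throughout is the electronic reaction energy in the gas phase; two reaction energies within 1.0 kcal/mol of each other are too close to call; otherwise the more negative one is named as the lower. The cyclopropyl member's reaction energy at B3LYP/def2-SVP amounts to -31.0 kcal/mol, the hydrogen member's to -33.5 kcal/mol: the hydrogen member is lower in reaction energy by 2.5 kcal/mol. At B3LYP-D3(BJ)/def2-SVP the cyclopropyl member shows a reaction energy of -39.9 kcal/mol, the hydrogen member one of -39.7 kcal/mol: too close to call, the difference being 0.2 kcal/mol. The hydrogen member's reaction energy less the cyclopropyl member's equals the energy of an exchange on paper, in which the hydrogen member's reaction runs forwards and the cyclopropyl member's backwards. Between B3LYP/def2-SVP and B3LYP-D3(BJ)/def2-SVP the shifts in reaction energy are -8.9 kcal/mol for the cyclopropyl member, -6.2 kcal/mol for the hydrogen member; with its sign, the difference is -2.5 kcal/mol before and +0.2 kcal/mol after the change, 2.7 kcal/mol apart. For this class the count runs over 533 pairs, which draw on 315 reactions: 1.1 kcal/mol is the median size of a difference's change, 8.9 kcal/mol that of a reaction energy's shift; in eight pairs out of ten the change is 2.3 kcal/mol or less; a lower member is named at B3LYP/def2-SVP in 419 pairs; at B3LYP-D3(BJ)/def2-SVP that member stays lower in 364, gives way in 4, and the call is too close in 51; that count includes this pair. In the case of one more pair from this class, carry the difference at B3LYP/def2-SVP over unchanged; eight times out of ten the difference at B3LYP-D3(BJ)/def2-SVP lies within 2.3 kcal/mol of that; of the 419 ranked pairs the ranking survives in 364; for a single reaction energy the median shift is 8.9 kcal/mol, two times the difference's 1.1 kcal/mol or more; the counts compare one setting with the other and give no verdict on either level. This pair: a change of 2.7 kcal/mol in the difference, outside the 2.3 kcal/mol that covers eight pairs in ten; and a ranking is possible at B3LYP/def2-SVP (the hydrogen member lower) but not at B3LYP-D3(BJ)/def2-SVP.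

How often such an estimate holds was counted on some computed cases of the class; for further cases it may hold less often.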